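`COC(OC)[N:6]([SiH3:7])[C:8](C)=[O:3]`

How far along its path does the saddle point of this step lie, and does the step go with its class?

Let us begin with the two bonds to keep in view, Si7-O3 and Si7-N6, and with the reaction they belong to: `COC(OC)[N:6]([SiH3:7])[C:8](C)=[O:3]>>COC(OC)/[N:6]=[C:8](\C)[O:3][SiH3:7]`. As drawn, from left to right, this step is a 1,3-shift of a silyl group from nitrogen to oxygen.

Take the left side of the arrow, atom by atom. The reactant is an amide of acetic acid, and its nitrogen, N6, carries three groups. One is the silyl group, Si7 with its three hydrogens. One is the acetyl group, whose carbonyl carbon is C8, with a methyl group on C8 and the oxygen O3 doubly bonded to C8. The third is a dimethoxymethyl group: one carbon joined to N6 that carries a hydrogen and two methoxy groups. On this side Si7 is bonded to N6, and O3 has C8 as its one neighbour.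

Now the right side. The product is a silyl imidate: N6 is doubly bonded to C8, C8 carries the methyl group and O3, and O3 carries Si7. Read across the arrow, Si7-O3 forms and Si7-N6 breaks, one bond of each kind. N6, C8 and O3 make a chain of three atoms, and the silyl group is found at one end of that chain on the left and at the other end on the right. The drawing changes inside the chain as well: N6-C8, single on the left, rises to a double bond, and C8-O3, double on the left, drops to a single bond.

What stays as drawn? The methyl group stays on C8, the three hydrogens stay on Si7, and the dimethoxymethyl group stays on N6. The two methoxy oxygens stay on their carbon, which stands next to N6, and neither of them gains or loses a bond. Nitrogen N6 has three neighbours on the left and two on the right. The step has one molecule on each side of the arrow, the two are isomers, and no atom carries a formal charge in either.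

Energies are electronic, at B3LYP-D3(BJ)/def2-SVP in the gas phase, counted from the minimum at the reactant end of the path; how far a bond has come means the share made of its change in Wiberg bond order between the path's two ends. The barrier comes to 14.2 kcal/mol, the reaction energy to +6.7 kcal/mol. The saddle point in numbers: Si7-O3 1.92 Å (bond order 0.47) and Si7-N6 2.03 Å (bond order 0.46). At the saddle point the two forming and breaking bonds have come 54% of their way on the mean; its class, 162 steps computed alike, has a median of 52%, with eight of ten from 48% to 54%: this step lies at the upper edge of that span, within a point of its end. Halved at the median of their reaction energies, +4.6 kcal/mol, these steps show a median of 50% at the saddle points of the less uphill half and of 53% in the other half: 3 points apart, the less uphill half the less far along, but step by step the tie is weak (a correlation of +0.47 between reaction energy and progress; under +0.50): in this class the two halves do not part clearly; this step is of the more uphill half. Three classes computed alike, in the order of their median reaction energies, each with that median and with the median of how far the bonds have come at its saddle points: 92 steps of the kind a hydroboration of an alkyne by a free monomeric borane, boron and hydrogen adding to one side over four centres: -48.9 kcal/mol, 28%; 179 steps of the kind a [4+2] cycloaddition of an alpha-oxoketene with a carbonyl compound to a 1,3-dioxin-4-one: -23.6 kcal/mol, 23%; this step's own class, 162 steps: +4.6 kcal/mol, 52%. On a next step of this step's class allow for 4 points to either side of the class's median: eight of ten or more of its steps lie within that.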